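What happens to the bonds when methylketene meets carbonic acid, and how high is the barrier of this step?

Start with the groups at the reacting atoms in `C[CH:7]=[C:2]=O.O[C:1](O)=[O:3]>>C[CH:7]1[O:3][C:1](O)(O)[C:2]1=O`: C7 carries a methyl group and a hydrogen, and C1 carries two hydroxyl groups. In this step a carbon-carbon bond forms, a carbon-oxygen bond forms, a carbon-carbon double bond becomes a single bond and a carbon-oxygen double bond becomes a single bond; the steps of its class, steps that start from two molecules, taken from a public data set and computed anew, all share this pattern of bonds between the same elements. The sorting looks at the changing bonds and at which of them share an atom, at nothing beyond in the molecules; the members hold up to 10 non-hydrogen atoms.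

The molecule `C[CH:7]=[C:2]=O` is methylketene, a chain of three atoms joined by two cumulated double bonds: C7 is doubly bonded to C2, and C2 is doubly bonded to its oxygen. C2 holds no hydrogen and no other group. The partner `[O:3]=[C:1](O)O` is carbonic acid: C1 is bonded to three oxygens, two in the hydroxyl groups and O3 as the doubly bonded one. Each molecule brings one double bond to the step, C7-C2 from methylketene and C1-O3 from carbonic acid. Between the two molecules, C2-C1 forms and C7-O3 forms. C7-C2 drops to a single bond, and C1-O3 drops to a single bond. All four of these bonds belong to one new ring in the product `C[CH:7]1[O:3][C:1](O)(O)[C:2]1=O`, a four-membered ring of C7, O3, C1 and C2. In that ring C2 is a ketone carbon bonded to C1, C7 now bears O3 along with its methyl group and hydrogen, and C1 bears O3 by a single bond along with its two hydroxyl groups.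

Both barriers count from the separated molecules, at B3LYP-D3(BJ)/def2-SVP, with geometries and harmonic frequencies of that level, as ideal gases at 298.15 K and 1 atm each; in this class two molecules meet at the saddle point. To the electronic barrier are added the changes in zero-point energy and thermal enthalpy and the entropy term, which is minus the temperature times the change in entropy. For this step the calculation gives 73.8 kcal/mol in electronic energy and 84.8 kcal/mol in free energy: its correction is +11.0 kcal/mol. +12.4 kcal/mol is the entropy term by itself: where two molecules moved and turned freely, one unit does so at the saddle point, and the rest has become vibration. 181 steps of the class are counted: their median correction is +13.7 kcal/mol, and four of five run from +12.1 kcal/mol to +15.3 kcal/mol; this step's correction lies under that range. To estimate a further step of this class, add 13.7 kcal/mol to its electronic barrier and expect to be within 1.6 kcal/mol, as for at least four in five counted steps. Here: 73.8 kcal/mol plus 13.7 kcal/mol makes 87.5 kcal/mol, against 84.8 kcal/mol computed: 2.7 kcal/mol apart, outside the margin.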